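A: In `CC(C)(C)[S@@:3](=O)[O:5][CH2:2][C:8]#[CH:7]>>CC(C)(C)[S@:3](=O)([CH:7]=[C:8]=[CH2:2])=[O:5]` two bonds have to change as drawn: C7-S3 forms and C2-O5 breaks.
B: Where do those atoms sit in the reactant?
A: C7 is the terminal alkyne carbon, bonded to C8 and carrying one hydrogen. C2 is the methylene carbon bonded to O5. S3 bears the tert-butyl group and a second oxygen on both sides.
B: And the bonds in between?
A: C8-C2 gains double-bond character, O5-S3 rises to a double bond, and C7-C8 is drawn triple on the left and double on the right.
A: As drawn, from left to right, this step is a [2,3] rearrangement of a propargyl sulfinate to an allenyl sulfone.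
B: What shape do the reacting atoms take at the saddle point?
A: There S3, O5, C2, C8 and C7 form a ring of five atoms. The saddle point and the minima on both sides were optimised at B3LYP-D3(BJ)/def2-SVP in the gas phase, and every other level here is a single point on those geometries.
B: Then two questions stay open. How high is the barrier, and how far does that number differ from one level to the next?
A: Energies are given in electronic energy at B3LYP-D3(BJ)/def2-SVP in the gas phase, unless something else is named, and a barrier is counted from the reactant at its lowest located minimum. For the step from `C#CCO[S@](=O)C(C)(C)C` to `C=C=CS(=O)(=O)C(C)(C)C`, the calculation finds a 32.4 kcal/mol barrier in electronic energy above the reactant at its lowest located minimum at B3LYP-D3(BJ)/def2-SVP in the gas phase.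
B: And the two sides against each other?
A: The computed figure there is a -1.8 kcal/mol reaction energy in electronic energy between the separate, relaxed molecules of the two sides at B3LYP-D3(BJ)/def2-SVP in the gas phase.
B: Keeping the basis set, what does B3LYP/def2-SVP give?
A: That single point yields a 35.2 kcal/mol barrier in electronic energy above the reactant at its lowest located minimum at B3LYP/def2-SVP//B3LYP-D3(BJ)/def2-SVP in the gas phase. For the two sides it has a 0.8 kcal/mol reaction energy in electronic energy between the separate, relaxed molecules of the two sides at B3LYP/def2-SVP//B3LYP-D3(BJ)/def2-SVP in the gas phase. Going from B3LYP-D3(BJ)/def2-SVP to B3LYP/def2-SVP//B3LYP-D3(BJ)/def2-SVP, in electronic energy in the gas phase, raises the barrier, counted from the reactant at its lowest located minimum, by 2.8 kcal/mol.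
B: And what comes out at PBE0-D3(BJ)/def2-SVP, on that basis set too?
A: Here we have a 28.3 kcal/mol barrier in electronic energy above the reactant at its lowest located minimum at PBE0-D3(BJ)/def2-SVP//B3LYP-D3(BJ)/def2-SVP in the gas phase. The two sides stand at a -5.6 kcal/mol reaction energy in electronic energy between the separate, relaxed molecules of the two sides at PBE0-D3(BJ)/def2-SVP//B3LYP-D3(BJ)/def2-SVP in the gas phase. Going from B3LYP-D3(BJ)/def2-SVP to PBE0-D3(BJ)/def2-SVP//B3LYP-D3(BJ)/def2-SVP, in electronic energy in the gas phase, lowers the barrier, counted from the reactant at its lowest located minimum, by 4.1 kcal/mol.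
B: Now another basis set: what of B3LYP-D3(BJ)/6-31G(d)?
A: This single point yields a 28.8 kcal/mol barrier in electronic energy above the reactant at its lowest located minimum at B3LYP-D3(BJ)/6-31G(d)//B3LYP-D3(BJ)/def2-SVP in the gas phase. Between the two sides lies a -7.6 kcal/mol reaction energy in electronic energy between the separate, relaxed molecules of the two sides at B3LYP-D3(BJ)/6-31G(d)//B3LYP-D3(BJ)/def2-SVP in the gas phase. Going from B3LYP-D3(BJ)/def2-SVP to B3LYP-D3(BJ)/6-31G(d)//B3LYP-D3(BJ)/def2-SVP, in electronic energy in the gas phase, lowers the barrier, counted from the reactant at its lowest located minimum, by 3.6 kcal/mol.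
B: What of the two that remain, ωB97X-D/6-311+G(d,p) and ωB97X-D/def2-TZVP?
A: The former yields a 32.2 kcal/mol barrier in electronic energy above the reactant at its lowest located minimum at ωB97X-D/6-311+G(d,p)//B3LYP-D3(BJ)/def2-SVP in the gas phase, and for the two sides a -5.3 kcal/mol reaction energy in electronic energy between the separate, relaxed molecules of the two sides at ωB97X-D/6-311+G(d,p)//B3LYP-D3(BJ)/def2-SVP in the gas phase. Going from B3LYP-D3(BJ)/def2-SVP to ωB97X-D/6-311+G(d,p)//B3LYP-D3(BJ)/def2-SVP, in electronic energy in the gas phase, moves the barrier, counted from the reactant at its lowest located minimum, by 0.2 kcal/mol, which counts as about the same.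
B: And the other one?
A: There the calculation has a 26.9 kcal/mol barrier in electronic energy above the reactant at its lowest located minimum at ωB97X-D/def2-TZVP//B3LYP-D3(BJ)/def2-SVP in the gas phase. The two sides stand at a -17.3 kcal/mol reaction energy in electronic energy between the separate, relaxed molecules of the two sides at ωB97X-D/def2-TZVP//B3LYP-D3(BJ)/def2-SVP in the gas phase. Going from B3LYP-D3(BJ)/def2-SVP to ωB97X-D/def2-TZVP//B3LYP-D3(BJ)/def2-SVP, in electronic energy in the gas phase, lowers the barrier, counted from the reactant at its lowest located minimum, by 5.5 kcal/mol.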